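The bonds to be made and those to be reduced in order carry their atom labels in the reaction as drawn, `CO[CH:5]=[C:8]=O.C1CO[CH:4]=[CH:6]C1>>CO[C@@H:5]1[C:8](=O)[C@H:4]2OCCC[C@@H:6]12`. The step drawn here, read from left to right, is a [2+2] cycloaddition of a ketene with an alkene to a cyclobutanone.

Two bonds form, C5-C6 and C8-C4, and neither partner loses an atom. The other two changes lie in bonds that stay in place: C5-C8 drops to a single bond, and C4-C6 drops to a single bond. The ketene, `CO[CH:5]=[C:8]=O`, is a chain of C5, C8 and a terminal oxygen, joined by two consecutive double bonds. C5 bears one hydrogen and a methoxy group, bonded through its oxygen; C8 bears nothing beyond C5 and the terminal oxygen. The alkene, `[CH:6]1=[CH:4]OCCC1`, is a six-membered ring of one oxygen and five carbons. C4 and C6 are its two doubly bonded carbons. C4 bears one hydrogen and is bonded directly to the ring oxygen; C6 bears one hydrogen and is bonded to a ring methylene group. The other three ring carbons are methylene groups, and none of them takes part in the bonds that change. The pairing joins the methoxy-bearing carbon to C6 and the ketene's central carbon to the oxygen-bearing C4. The product, `CO[C@@H:5]1[C:8](=O)[C@H:4]2OCCC[C@@H:6]12`, has a new four-membered ring of C5, C6, C4 and C8, fused to the six-membered ring through C4-C6. In it C8 is a ketone carbon, and the drawing fixes the configuration at C5, C4 and C6.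

The geometries come from B3LYP-D3(BJ)/def2-SVP; the barriers, electronic energies in the gas phase, count from the separated molecules. From B3LYP-D3(BJ)/def2-SVP to ωB97M-V/def2-TZVP this step's barrier goes from 12.1 kcal/mol to 19.0 kcal/mol: by +6.9 kcal/mol. Its class, 87 steps computed alike, has a median of +5.5 kcal/mol for that change, with eight of ten from +4.8 kcal/mol to +6.7 kcal/mol: this step lies over the upper end of that span. What to allow for on a next step of this class computed alike: 1.2 kcal/mol around the barrier at B3LYP-D3(BJ)/def2-SVP with the class's median added, as in eight of ten or more of these steps. This step's own sum, 17.6 kcal/mol, misses its barrier at ωB97M-V/def2-TZVP by 1.4 kcal/mol: more than the allowance; without the median added the miss is 6.9 kcal/mol; this step is one of the 87 steps counted.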